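Bonds to make and break, with the labels of this reaction: `CC(=O)[N-:7][N+:6](C)=[CH2:5].C=CC[CH:1]=[CH2:4]>>C=CC[C@H:1]1[CH2:5][N:6](C)[N:7](C(C)=O)[CH2:4]1`.

As drawn, from left to right, this step is a 1,3-dipolar cycloaddition of an azomethine imine to an alkene.

Two bonds form: C5-C1 and N7-C4. No sigma bond breaks as drawn; C5-N6 drops to a single bond, and C1-C4 drops to a single bond. One partner, `[CH2:5]=[N+:6](C)[N-:7]C(C)=O`, is the azomethine imine, with the three-atom chain C5, N6, N7. C5 is a methylene end, double-bonded to N6. N6 carries a methyl group and the formal positive charge. N7 carries the formal negative charge and an acetyl group, attached through its carbonyl carbon. The other partner, `C=CC[CH:1]=[CH2:4]`, is a five-carbon chain with a double bond at each end and one methylene between them. The reacting double bond is C1-C4: C4 is its methylene end, and C1 carries the allyl group. In the product, `C=CC[C@H:1]1[CH2:5][N:6](C)[N:7](C(C)=O)[CH2:4]1`, the atoms C1, C5, N6, N7 and C4 make up a five-membered ring with no formal charges. C1 is drawn as a stereocentre with a defined configuration.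

Every barrier here is an electronic energy at B3LYP-D3(BJ)/def2-SVP; as its zero a barrier has the separated molecules; nothing was optimised in a solvent model: the gas-phase geometries are kept, and the energy in such a model is computed on them as they are. For this step a barrier of 9.3 kcal/mol in a conductor-like polarizable continuum model of acetonitrile stands beside one of 8.6 kcal/mol in the SMD (solvation model based on density) continuum model of acetonitrile; the shift with the change of model is -0.7 kcal/mol. Looking at all 247 counted steps of this class, the median shift of the barrier is -0.7 kcal/mol; eight of ten lie between -1.2 kcal/mol and -0.4 kcal/mol; this step, itself counted, lies within that span. Should a further step of the class come up, the barrier in the conductor-like model of acetonitrile less 0.7 kcal/mol serves as the estimate of the one in the SMD model of acetonitrile; the margin on that is 0.5 kcal/mol (so far does the span reach from its median); the margin takes up the spread of the shift: how near a continuum model comes to a real solvent is another matter; more than half of the median shift is margin here (0.5 kcal/mol of 0.7 kcal/mol): the direction carries to a further step, the size much less so. For the step at hand, 9.3 kcal/mol less 0.7 kcal/mol gives 8.6 kcal/mol, the very value computed in the SMD model of acetonitrile, to the tenth; with nothing taken off the gap would be 0.7 kcal/mol.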